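Which groups sit on the reacting atoms of `CC(=O)[CH:9]=[N+:4]=[N-:6].C1COC([C:8]#[CH:5])O1>>CC(=O)[C@@H:9]1[N:4]=[N:6][C:8](C2OCCO2)=[CH:5]1`? C9, the carbon end of the diazo unit, carries an acetyl group and one hydrogen. N4 stands in the middle of that unit and N6 at its end. On the alkyne, C8 carries a dioxolane ring and C5 carries one hydrogen.

The step drawn here, read from left to right, is a 1,3-dipolar cycloaddition of a diazo compound to an alkyne.

Which bonds must change? Two bonds form, C9-C5 and N6-C8. The ring of the product holds five atoms: C9, N4, N6, C8 and C5. C9-N4 drops to a single bond, and C5-C8 drops to a double bond.

How hard should this be, judged from the structures alone? The forecaster reasoned that the acetyl group would draw electron density out of the dipole. The forecaster judged that the alkyne would stay fairly unpolarized and unactivated, so the electronic match should be moderate. The forecaster reasoned that the s-trans arrangement would give up some conjugative stabilization. It reasoned that these factors would decide the height of the barrier. The forecaster also reasoned that exchanging two pi bonds for two new bonds and a ring should make the step strongly exothermic.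

How high is the barrier, then? Unless something else is named, an energy here is an electronic energy at ωB97M-V/def2-TZVP on geometries from B3LYP-D3(BJ)/def2-SVP in the gas phase and a barrier is counted from the complex of the two partners. The calculation gives a 21.8 kcal/mol barrier in electronic energy above the complex of the two partners at ωB97M-V/def2-TZVP//B3LYP-D3(BJ)/def2-SVP in the gas phase. The blind forecast of 14.0 kcal/mol for the barrier in electronic energy above the complex of the two partners at ωB97M-V/def2-TZVP//B3LYP-D3(BJ)/def2-SVP in the gas phase came out 7.8 kcal/mol too low.

What becomes of this number as the kind of energy changes? With zero-point energy, the saddle point stands at a 22.0 kcal/mol barrier in electronic energy with zero-point energy above the complex of the two partners at ωB97M-V/def2-TZVP//B3LYP-D3(BJ)/def2-SVP in the gas phase. Enthalpy brings a 20.9 kcal/mol barrier in enthalpy above the complex of the two partners at ωB97M-V/def2-TZVP//B3LYP-D3(BJ)/def2-SVP in the gas phase.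

The quantity of activation that comes next is the one that enters a rate expression, the gap between the saddle point and the minimum it is counted from.

The harmonic treatment yields a 24.2 kcal/mol barrier in free energy (harmonic, 1 atm) above the complex of the two partners at ωB97M-V/def2-TZVP//B3LYP-D3(BJ)/def2-SVP in the gas phase. The treatment of low modes after Grimme yields a 23.3 kcal/mol barrier in free energy (low modes after Grimme, 1 atm) above the complex of the two partners at ωB97M-V/def2-TZVP//B3LYP-D3(BJ)/def2-SVP in the gas phase. With the other standard state, the harmonic treatment gives a 24.2 kcal/mol barrier in free energy (harmonic, 1 M) above the complex of the two partners at ωB97M-V/def2-TZVP//B3LYP-D3(BJ)/def2-SVP in the gas phase. The Grimme treatment in that state gives a 23.3 kcal/mol barrier in free energy (low modes after Grimme, 1 M) above the complex of the two partners at ωB97M-V/def2-TZVP//B3LYP-D3(BJ)/def2-SVP in the gas phase.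

What do other methods give on the same geometries? The barrier in electronic energy above the complex of the two partners in the gas phase, always with the saddle point and the minima on both sides as optimised at B3LYP-D3(BJ)/def2-SVP, comes to 20.3 kcal/mol at B3LYP-D3(BJ)/def2-SVP, 21.1 kcal/mol at B3LYP-D3(BJ)/def2-TZVP, 22.3 kcal/mol at M06-2X/6-311+G(d,p), 22.6 kcal/mol at ωB97X-D/def2-SVP and 21.8 kcal/mol at ωB97M-V/def2-TZVP. Taking each against the geometry's own method, going from B3LYP-D3(BJ)/def2-SVP to B3LYP-D3(BJ)/def2-TZVP//B3LYP-D3(BJ)/def2-SVP, in electronic energy in the gas phase, moves the barrier, counted from the complex of the two partners, by 0.8 kcal/mol: the two values count as about the same. In the second comparison, going from B3LYP-D3(BJ)/def2-SVP to M06-2X/6-311+G(d,p)//B3LYP-D3(BJ)/def2-SVP, in electronic energy in the gas phase, raises the barrier, counted from the complex of the two partners, by 2.0 kcal/mol. In the third, going from B3LYP-D3(BJ)/def2-SVP to ωB97X-D/def2-SVP//B3LYP-D3(BJ)/def2-SVP, in electronic energy in the gas phase, raises the barrier, counted from the complex of the two partners, by 2.3 kcal/mol.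

Where does the step lead? The step has a reaction energy that comes to -41.5 kcal/mol in electronic energy between the minima at the two ends of the path at B3LYP-D3(BJ)/def2-SVP in the gas phase. The path shows a reaction energy that comes to -46.2 kcal/mol in electronic energy between the minima at the two ends of the path at ωB97M-V/def2-TZVP//B3LYP-D3(BJ)/def2-SVP in the gas phase. The blind forecast of -45.0 kcal/mol for the reaction energy in electronic energy between the minima at the two ends of the path at ωB97M-V/def2-TZVP//B3LYP-D3(BJ)/def2-SVP in the gas phase came out 1.2 kcal/mol too high, which counts as a hit.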